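`CCOC(=O)/[CH:6]=[CH:3]/[CH2:2][Se@:5](C)=[O:4]`

An ethyl ester group sits on C6 in the reaction as drawn, `CCOC(=O)/[CH:6]=[CH:3]/[CH2:2][Se@:5](C)=[O:4]>>CCOC(=O)[C@H:6]([CH:3]=[CH2:2])[O:4][Se:5]C`. On the left, C6 bears that ester group and one hydrogen, and a double bond joins it to C3, which also bears one hydrogen. A single bond joins C3 to the methylene carbon C2, and the ester group and C2 are drawn trans across the double bond. Se5 bears C2, a methyl group and a double bond to O4, and it is drawn as a stereocentre.

As drawn, from left to right, this step is a [2,3]-sigmatropic rearrangement of an allylic sulfoxide or selenoxide (the Mislow-Evans type).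

Which bonds change, and between which atoms? C6-O4 forms, so the oxygen on selenium becomes attached to the carbon that bears the ester group. C2-Se5 breaks, and this parts the methylene carbon from selenium. Within the carbon chain, C6-C3 drops to a single bond and C3-C2 rises to a double bond. Se5-O4 drops to a single bond.

What is new in the product? C6 is now a drawn stereocentre, bearing the ester group, one hydrogen, O4 and a vinyl group that ends in C2. O4 now links C6 to Se5, and the methyl group is the only carbon group left on Se5.

How do the reacting atoms stand at the saddle point? There, O4, Se5, C2, C3 and C6 form a ring of five atoms, and the ester's carbonyl group is s-cis to the reacting C6-C3 double bond.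

Electronic energies in the gas phase, barriers from the reactant at its lowest located minimum; both levels on geometries from B3LYP-D3(BJ)/def2-SVP. This step's barrier is 17.8 kcal/mol at M06-2X/def2-TZVP and 17.7 kcal/mol at ωB97M-V/def2-TZVP: it moves by -0.1 kcal/mol. Of its class 99 steps are computed alike: for them that move has a median of +0.4 kcal/mol, and eight of ten lie between -0.2 kcal/mol and +1.0 kcal/mol: this step lies inside that span. The class's median move, +0.4 kcal/mol, is small: what counts on a next step of this class computed alike is the allowance: the barrier at M06-2X/def2-TZVP with the median added came within 0.6 kcal/mol of the barrier at ωB97M-V/def2-TZVP in eight of ten or more of these steps. For this step too the sum came within the allowance: 18.2 kcal/mol, 0.5 kcal/mol from its barrier at ωB97M-V/def2-TZVP; taken as it is, the barrier at M06-2X/def2-TZVP misses that at ωB97M-V/def2-TZVP by 0.1 kcal/mol; this step is itself among the 99 steps counted.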